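A: Here is the step as drawn: `O(C[CH:3]=[CH2:7])c1[c:1]cc(cc1)S(=O)(N1c2c(CCC1)cccc2)=O>>C1CCN(c2ccccc21)S(c1ccc2[c:1](c1)[CH2:7][CH:3]CO2)(=O)=O`. C1 is the radical carbon of the aryl ring. One ring neighbour of C1 carries the oxygen of the allyl ether, and the sulfonyl group stands meta to C1.

B: And the alkene partner?

A: C3 and C7 are its two carbons. C7 is a methylene end with two hydrogens. C3 bears one hydrogen and the methylene attached to the oxygen.

B: So the radical carbon and the alkene belong to one molecule. What do you call the step?

A: Read left to right, the step is a six-membered ring closure by an aryl radical on an allyl group.

B: Which bonds change?

A: C7-C1 forms, and C7-C3 becomes single. In the product, C3 carries the unpaired electron.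

B: How far apart are C7 and C1 at the saddle? And how long is C7-C3 there?

A: The optimised transition state shows a C7-C1 length of 2.32 Å at the transition state and C7-C3 at 1.35 Å at the saddle point. Beside these stand C7-C3 at 1.32 Å at the path's reactant end, C7-C3 at 1.48 Å at the end of the path and C7-C1 at 1.51 Å at the path's end.

B: How high is the climb?

A: For the energies, gas-phase electronic energy is meant, measured from the starting minimum. OrbMol v2 (a neural network potential) gave both geometries and energies. The calculation gives the step a 5.8 kcal/mol barrier. The path started from one starting conformer.

B: And where does the step finish in energy?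

A: The computed step has a -39.2 kcal/mol reaction energy from one end of the path to the other. The potential was built to copy ωB97M-V in def2-TZVPD.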